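The forecaster's first thought was that the three-atom unit of one molecule would add across the terminal double bond of the other in a single event. Let me set that up for myself before I follow it. I have two molecules. One is short and linear, with a bromine at one end and a formally negative oxygen at the other. The other carries an allyl group on the nitrogen of a five-membered imide ring. To keep names straight: partner A is `[O-:7][N+:4]#[C:5]Br`, which bears N4, C5 and O7, and partner B is `[CH2:8]=[CH:2]CN1C(=O)C=CC1=O`, which bears C2 and C8.

What must happen is plain from the drawings. C5-C8 forms. O7-C2 forms. That closes a five-membered ring holding an oxygen, a nitrogen and three carbons, with the bromine still on C5 and the imide-bearing methylene on C2.

Now the forecaster's line of thought. The forecaster reasoned that the imide is cut off from the alkene by a methylene, so that the alkene should behave like a simple terminal olefin. It reasoned that the bromine should make the three-atom unit somewhat more reactive. The forecaster argued that two sigma bonds replace two pi bonds, so that much energy should be released. It concluded that the transition state should therefore lie on the reactant side, with both new bonds still long. The forecaster thought that the carbon end of the three-atom unit would be the better orbital partner for the terminal carbon, so that the carbon-carbon contact should be the tighter of the two at the saddle point. For the barrier, the forecaster assumed a start from a weakly bound complex, and it thought that the functional would tend to give somewhat raised values for cycloadditions.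

I commit to that and move on to the computed structure. Geometry comes before anything else. At the saddle point the reacting atoms form a ring of five atoms, and the path runs in one stage. I look at the carbon-carbon contact. The optimised saddle point has a C5-C8 distance of 2.21 Å at the transition state. The forecast of 2.20 Å for C5-C8 was 0.01 Å too short, which counts as a hit. For scale, the finished bond shows a C5-C8 distance of 1.51 Å at the product end of the path.

Next, the oxygen end. The same structure shows an O7-C2 distance of 2.47 Å at the transition state. On this length, the forecast of 2.42 Å for O7-C2 was 0.05 Å too short, which counts as a hit. In the closed ring I find an O7-C2 distance of 1.45 Å at the product end of the path.

How far have the bonds come? I need a convention here: the charges are IAO charges and the bond orders are of Wiberg's kind, in the IAO basis, at B3LYP-D3(BJ)/def2-SVP. With that fixed, C5-C8 has made 28% of its change in bond order at the transition state, and O7-C2 has made 20% of its change in bond order. The old bonds of the two partners can be read the same way. Within partner B I see a C8-C2 bond order of 1.68. Within partner A I see a C5-N4 bond order of 2.08 and an O7-N4 bond order of 1.40. One figure for the pair of new bonds: on average the two forming bonds stand at 24% of their change in bond order. As to where the saddle point lies, the blind forecast that the transition state would be early holds: the saddle point is early.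

Now the energies. I state the convention once: energies are given in electronic energy at ωB97X-D/def2-TZVP//B3LYP-D3(BJ)/def2-SVP in the gas phase, unless something else is named, and a barrier is counted from the complex of the two partners. What does reaching this geometry cost each molecule? Bending partner A takes an electronic distortion energy of partner A of 15.2 kcal/mol at B3LYP-D3(BJ)/def2-SVP in the gas phase. Partner B needs an electronic distortion energy of partner B of 3.7 kcal/mol at B3LYP-D3(BJ)/def2-SVP in the gas phase. Against these stands an electronic interaction energy of -16.3 kcal/mol between the two distorted partners at the transition state at B3LYP-D3(BJ)/def2-SVP in the gas phase. Across the whole step the calculation finds a -50.2 kcal/mol reaction energy in electronic energy between the minima at the two ends of the path at ωB97X-D/def2-TZVP//B3LYP-D3(BJ)/def2-SVP in the gas phase.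

That leaves the height of the climb. I get a barrier in electronic energy above the complex of the two partners at ωB97X-D/def2-TZVP//B3LYP-D3(BJ)/def2-SVP in the gas phase that comes to 15.7 kcal/mol. The blind forecast of 13.0 kcal/mol for the barrier in electronic energy above the complex of the two partners at ωB97X-D/def2-TZVP//B3LYP-D3(BJ)/def2-SVP in the gas phase was 2.7 kcal/mol too low.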